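The forecaster saw the structures, the bonds that change, the level and the medium. It saw no number of the calculation. I start from the same place, with the reaction as drawn: `CC[N:6]=[N+:8]=[N-:4].C1COC([C:1]#[CH:2])O1>>CC[n:6]1[n:8][n:4][c:1](C2OCCO2)[cH:2]1`. As drawn, from left to right, this step is a 1,3-dipolar cycloaddition of an azide to an alkyne. Partner A is `CC[N:6]=[N+:8]=[N-:4]`, which bears N4, N6 and N8, and partner B is `[CH:2]#[C:1]C1OCCO1`, which bears C1 and C2.

I read the atoms off one by one. N6 carries the ethyl group. N8 sits in the middle of the chain of three nitrogens. N4 is the free end of that chain. C1 carries the dioxolane ring. C2 is the terminal carbon with its hydrogen. Two new bonds must form: N6-C2 and N4-C1. That closes a ring of five atoms: N6, N8, N4, C1 and C2.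

I turn to the forecaster's reasoning. The forecaster reasoned that the linear azide and the linear alkyne would have to bend into a five-membered geometry. It argued that the transition state would pay the full cost of that bending and would get little help from the ring it was about to make. It concluded that this step should be intrinsically slow. The forecaster reasoned that the complex of the two partners would lie below the separated partners, so counting from it should raise the barrier slightly. The forecaster thought that N6-C2 should be somewhat the shorter of the two forming bonds. It reasoned that this bond joined the two less encumbered ends (a mistake, since the azide's less encumbered end is N4, not the ethyl-bearing N6) and that C2 would be the more electrophilic alkyne carbon. The forecaster expected N4-C1 to be somewhat longer. It expected a central transition state for a concerted step.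

Now the calculation, one thing at a time. I go to the saddle point. The structure there has a single imaginary frequency of 413i cm-1. The path runs in one stage.

I take the terminal carbon now. The optimised structure has N6-C2 measuring 2.18 Å at the transition state. The forecast of 2.18 Å for N6-C2 is exactly the calculated value and counts as a hit. At the carbon with the ring, the same structure has N4-C1 measuring 2.20 Å. The forecast of 2.28 Å for N4-C1 is 0.08 Å longer than the calculated value and counts as a hit. At the other end of the path I find N6-C2 measuring 1.36 Å at the product end of the path and N4-C1 measuring 1.36 Å.

Distances are one measure. I want a second one. The charges are IAO charges and the bond orders are of Wiberg's kind, in the IAO basis, at B3LYP-D3(BJ)/def2-SVP. How far have the bonds come? The new bonds stand at N6-C2 with a bond order of 0.28 at the transition state and N4-C1 with a bond order of 0.28. The azide part keeps N6-N8 with a bond order of 1.46 and N8-N4 with a bond order of 2.13, and the alkyne part keeps C2-C1 with a bond order of 2.55. N6-C2 stands at 22% of its change in bond order, and N4-C1 stands at 21% of its change in bond order. The two forming bonds have made 21% of their change in bond order on average. The blind forecast that the transition state would be central does not hold: this is an early transition state.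

I compare the two ends directly. At the transition state, N6-C2 and N4-C1 are about equally far along. The saddle point has a synchronicity of 0.97 at the transition state. Along the path N6-C2 and N4-C1 change together.

Which orbital pair stands closer across the two partners? The gap from the HOMO of partner A to the LUMO of partner B at B3LYP-D3(BJ)/def2-SVP, 7.6 eV, is larger than the gap from the HOMO of partner B to the LUMO of partner A at B3LYP-D3(BJ)/def2-SVP, 6.6 eV.

Now the energy, which I left for the end. What follows is electronic energy at B3LYP-D3(BJ)/def2-TZVP on geometries from B3LYP-D3(BJ)/def2-SVP in the gas phase, with each barrier counted from the complex of the two partners, wherever nothing else is named. Across the whole step I get a reaction energy of -65.7 kcal/mol in electronic energy between the minima at the two ends of the path at B3LYP-D3(BJ)/def2-TZVP//B3LYP-D3(BJ)/def2-SVP in the gas phase.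

I check the medium next. At B3LYP-D3(BJ)/def2-SVP, in electronic energy, the SMD (solvation model based on density) continuum model of acetonitrile in place of the gas phase moves the barrier, counted from the complex of the two partners, by 0.8 kcal/mol: the two values count as about the same. At B3LYP-D3(BJ)/def2-SVP, in electronic energy, the SMD (solvation model based on density) continuum model of toluene in place of the gas phase moves the barrier, counted from the complex of the two partners, by 0.9 kcal/mol: the two values count as about the same.

Then the barrier itself. On the geometries optimised at B3LYP-D3(BJ)/def2-SVP, the saddle point's and those of the minima on both sides, the barrier in electronic energy above the complex of the two partners in the gas phase comes to 19.7 kcal/mol at B3LYP-D3(BJ)/def2-SVP, 18.5 kcal/mol at B3LYP-D3(BJ)/6-31G(d), 23.2 kcal/mol at M06-2X/6-311+G(d,p), 24.3 kcal/mol at ωB97X-D/def2-TZVP and 20.9 kcal/mol at B3LYP-D3(BJ)/def2-TZVP. The blind forecast of 27.0 kcal/mol for the barrier in electronic energy above the complex of the two partners at B3LYP-D3(BJ)/def2-TZVP//B3LYP-D3(BJ)/def2-SVP in the gas phase lies 6.1 kcal/mol over the calculated value.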